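The forecaster's first thought on seeing these two molecules was that one should be electron rich and the other strongly electron poor. Here they are as drawn; read them with me: `CC(=O)O/[CH:1]=[CH:8]/[C:6](C)=[CH2:3].O=[N+]([O-])[C:4]#[C:7]C(F)(F)F>>CC(=O)O[C@H:1]1[CH:8]=[C:6](C)[CH2:3][C:4]([N+](=O)[O-])=[C:7]1C(F)(F)F`. As drawn, from left to right, this step is a Diels-Alder reaction with an alkyne as the dienophile. Partner A is `[CH2:3]=[C:6](C)/[CH:8]=[CH:1]/OC(C)=O`, which bears C1, C3, C6 and C8, and partner B is `O=[N+]([O-])[C:4]#[C:7]C(F)(F)F`, which bears C4 and C7. Start with the atoms. In partner A, C1 carries the ester oxygen, C6 carries the methyl group and C3 is a bare methylene end. In partner B, C4 carries the nitro group and C7 carries the trifluoromethyl group. Two bonds must form, C3-C4 and C1-C7, and they close a ring of six atoms: C1, C8, C6, C3, C4 and C7. In the same step C6-C8 rises to a double bond, while C3-C6 and C8-C1 drop to single bonds. C4-C7 is drawn triple in partner B and double in the product.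

Now put yourself in the forecaster's place, with no computer at hand. Which end of partner A would attack? The forecaster mistakenly reasoned that the ester oxygen should make C1 the nucleophilic end, though a donor on C1 in fact gives that role to the far end, C3. And where on partner B would the forecaster's chosen end go? The forecaster judged the nitro group to be the dominant acceptor, and it reasoned that C7 should carry the largest orbital coefficient of the alkyne. The forecaster concluded that C1-C7 should be the shorter forming bond and that C3-C4 should be the longer one. The forecaster guessed a length for each. How high should the barrier be? The forecaster expected a strong orbital match between the partners to lower it. It thought the alkyne would have to bend out of its linear shape, and it reasoned that the nitro and trifluoromethyl groups should compensate for that. And the transition state, how should it look? The forecaster expected an early one, because partner A should be electron rich and partner B strongly electron poor.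

Now open the calculation, and take one question at a time. First the convention: unless something else is named, an energy here is an electronic energy at B3LYP-D3(BJ)/def2-TZVP on geometries from B3LYP-D3(BJ)/def2-SVP in the gas phase and a barrier is counted from the separated molecules. How many stages does the path have? The path runs in one stage. How high is the climb? The calculation gives a 4.3 kcal/mol barrier above the separated molecules, in electronic energy at B3LYP-D3(BJ)/def2-TZVP//B3LYP-D3(BJ)/def2-SVP in the gas phase. The blind forecast of 14.0 kcal/mol for the barrier in electronic energy above the separated molecules at B3LYP-D3(BJ)/def2-TZVP//B3LYP-D3(BJ)/def2-SVP in the gas phase lies 9.7 kcal/mol over the calculated value. The whole step comes with a reaction energy of -76.1 kcal/mol between the separate, relaxed molecules of the two sides, in electronic energy at B3LYP-D3(BJ)/def2-TZVP//B3LYP-D3(BJ)/def2-SVP in the gas phase.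

Next you look at the geometry of the saddle point, beginning with the bond at the methylene end. The optimised structure has a C3-C4 distance of 2.24 Å at the transition state. The forecast of 2.55 Å for C3-C4 is 0.31 Å longer than the calculated value. Now take the bond at the carbon that carries the ester oxygen. Here the structure has a C1-C7 distance of 2.60 Å. The forecast of 2.15 Å for C1-C7 is 0.45 Å shorter than the calculated value. Where do these two bonds end up? The ring then holds a C3-C4 distance of 1.49 Å at the product end of the path and a C1-C7 distance of 1.51 Å.

What does it cost to bring the partners into the shape of the saddle point? The electronic distortion energy of partner A at B3LYP-D3(BJ)/def2-SVP in the gas phase, 10.8 kcal/mol, and that of partner B, 11.6 kcal/mol, are about the same. Set against that cost is an electronic interaction energy of -22.0 kcal/mol between the two distorted partners at the transition state at B3LYP-D3(BJ)/def2-SVP in the gas phase.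

Now for how far the bonds have come. Bond orders are Wiberg bond orders in the IAO basis and charges are IAO charges, at B3LYP-D3(BJ)/def2-SVP. The two new bonds show C3-C4 with a bond order of 0.26 at the transition state and C1-C7 with a bond order of 0.15. Inside partner A you find C6-C8 with a bond order of 1.25, C3-C6 with a bond order of 1.55 and C8-C1 with a bond order of 1.58. Inside partner B you find C4-C7 with a bond order of 2.45. As a share of the whole change, C3-C4 has covered 25% of the way to its product bond order. For the other new bond, C1-C7 has covered 15% of the way to its product bond order. On average the two forming bonds stand at 20% of their change in bond order. And the look of the transition state as a whole? The blind forecast that the transition state would be early holds: the transition state is early. This step's reaction energy is better taken from ωB97M-V/def2-TZVP, which on the same geometries gives -85.4 kcal/mol.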